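I start with the drawing. The first molecule is `O=C1CC[N+:1](=[CH2:6])[N-:4]1`. Its ring has five atoms. The exocyclic methylene carbon C6 sits on N1, and N1 carries the positive charge. N4 is bonded to N1 and carries the negative charge. The ring carbonyl sits right next to N4. The second molecule is `c1cc([C:8]#[CH:3])co1`. C8 carries the furan ring. C3 is the alkyne end and carries a hydrogen. That gives me two reacting ends on each molecule: C6 and N4 on one, C8 and C3 on the other.

Two pairings exist, and I write both out. In the substituted carbon at carbon path, C6-C8 forms and N4-C3 forms: `O=C1CC[N+:1](=[CH2:6])[N-:4]1.c1cc([C:8]#[CH:3])co1>>O=C1CC[N:1]2[CH2:6][C:8](c3ccoc3)=[CH:3][N:4]12`. In the substituted carbon at nitrogen path, C6-C3 forms and N4-C8 forms: `O=C1CC[N+:1](=[CH2:6])[N-:4]1.c1cc([C:8]#[CH:3])co1>>O=C1CC[N:1]2[CH2:6][CH:3]=[C:8](c3ccoc3)[N:4]12`. C6-N1 drops to a single bond in each product, and C8 and C3 stay joined by a double bond. The atoms are the same on both paths. The pairing is the whole fork.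

What should separate the two? The forecaster reasoned that the negative charge would make N4 the nucleophilic end and that C6 would be the electrophilic end. The forecaster reasoned that the furan ring would polarize the triple bond and make C3 the electrophilic site, which is probably mistaken, as the electron-rich furan ring should make C3 the nucleophilic end of the alkyne. It argued that the furan ring could delocalize charge developing on C8. On the forecaster's premise, pairing N4 with C3 and C6 with C8 should then match nucleophilic end to electrophilic end. The forecaster thought that the small terminal hydrogen could approach N4 without trouble, and that the furan ring would press against the ring framework if C8 came toward N4. The forecaster expected that the substituted carbon at carbon path would have the lower barrier.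

Unless something else is named, barriers are counted from the separated molecules and given in electronic energy, in the gas phase, at ωB97M-V/def2-TZVP//B3LYP-D3(BJ)/def2-SVP. On the two barriers, the blind forecast that the substituted carbon at carbon path would have the lower barrier does not hold: the barrier in electronic energy above the separated molecules at ωB97M-V/def2-TZVP//B3LYP-D3(BJ)/def2-SVP in the gas phase on the substituted carbon at carbon path, 10.7 kcal/mol, and that on the substituted carbon at nitrogen path, 9.8 kcal/mol, are about the same.

I want the gap stated exactly. The barrier in electronic energy above the separated molecules at ωB97M-V/def2-TZVP//B3LYP-D3(BJ)/def2-SVP in the gas phase of the substituted carbon at nitrogen path and that of the substituted carbon at carbon path lie 0.9 kcal/mol apart, which counts as about the same. I commit to that reading: the substituted carbon at nitrogen path and the substituted carbon at carbon path lie too close to name a winner.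

Now I go inside the transition states. Bond orders are Wiberg bond orders in the IAO basis, at B3LYP-D3(BJ)/def2-SVP. The transition state is early in both paths.

I take the substituted carbon at carbon path. C6-C8 has covered 30% of the way to its product bond order at the transition state of the substituted carbon at carbon path, and N4-C3 has covered 26% of the way to its product bond order. Put side by side, at the transition state of the substituted carbon at carbon path, C6-C8 and N4-C3 are about equally far along.

I turn to the substituted carbon at nitrogen path. C6-C3 has covered 37% of the way to its product bond order at the transition state of the substituted carbon at nitrogen path, and N4-C8 has covered 14% of the way to its product bond order. Read bond against bond, C6-C3 is further along than N4-C8 at the transition state of the substituted carbon at nitrogen path.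

Next I set the two saddle points next to each other. How far have the forming bonds come overall? The mean share of their change in bond order that the two forming bonds have made at the transition state of the substituted carbon at carbon path, 28%, and that at the transition state of the substituted carbon at nitrogen path, 25%, are about the same. How evenly do they share the work? The synchronicity at the transition state of the substituted carbon at nitrogen path, 0.55, is smaller than that at the transition state of the substituted carbon at carbon path, 0.93.

That leaves the two products. The reaction energy in electronic energy between the separate, relaxed molecules of the two sides at ωB97M-V/def2-TZVP//B3LYP-D3(BJ)/def2-SVP in the gas phase on the substituted carbon at carbon path, -59.6 kcal/mol, and that on the substituted carbon at nitrogen path, -59.1 kcal/mol, are about the same.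

One check remains on the barriers, and the barrier in electronic energy above the separated molecules at B3LYP-D3(BJ)/def2-SVP in the gas phase on the substituted carbon at carbon path, 6.7 kcal/mol, is higher than that on the substituted carbon at nitrogen path, 3.8 kcal/mol.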